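`COC(=O)C[S@:8](=[O:5])[S:9][CH:1](C)C`

The bonds to be made and broken are H1-O5, which forms, and H1-C1 and S9-S8, which break, in the reaction `COC(=O)C[S@:8](=[O:5])[S:9][CH:1](C)C>>COC(=O)C[S:8][OH:5].C[C:1](C)=[S:9]`. As drawn, from left to right, this step is a syn elimination of a thiosulfinate over five centres, giving a thiocarbonyl compound and a sulfenic acid.

The reactant `COC(=O)C[S@:8](=[O:5])[S:9][CH:1](C)C` is a methyl ester whose methylene carbon carries S8, a sulfinyl sulfur. S8 is a stereocentre as drawn, and it bears the doubly bonded O5, the methylene carbon and S9. S9 links S8 to C1, and C1 carries two methyl groups and H1, an isopropyl group on S9. H1 passes from C1 to O5. S8-O5 drops to a single bond, and O5 ends as the hydroxyl oxygen of the sulfenic acid `COC(=O)C[S:8][OH:5]`. S8 there has two single bonds, to the methylene carbon and to O5. C1-S9 rises to a double bond in the thiocarbonyl compound `C[C:1](C)=[S:9]`. At the saddle point the reacting atoms C1, H1, O5, S8 and S9 form a ring of five atoms.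

Barriers are told in electronic energy, at B3LYP-D3(BJ)/def2-SVP; the zero of every barrier is the reactant at its lowest located minimum; a solvent model enters by single points alone, on the geometries optimised in the gas phase. This step's barrier is 16.9 kcal/mol in the gas phase and 18.0 kcal/mol in a conductor-like polarizable continuum model of acetonitrile, a shift of +1.1 kcal/mol with the change of medium. Taking the 96 counted steps of the class together, eight of ten shifts lie from +0.1 kcal/mol to +1.5 kcal/mol, around a median of +0.9 kcal/mol; this step is not one of the counted; it lies within that span. When a further step of the class is taken up, to get the barrier in the conductor-like model of acetonitrile, add 0.9 kcal/mol to the one in the gas phase; the margin that goes with the estimate is 0.8 kcal/mol, the farthest that the span runs from its median; the margin tells how well the one medium's barrier can stand in for the other's, nothing on the continuum model's accuracy; with 0.8 kcal/mol of margin on 0.9 kcal/mol, eight cases of ten share the sign of the shift, while its size runs from +0.1 kcal/mol to +1.5 kcal/mol: which way is settled, how far is not. Taking this step as the case, 16.9 kcal/mol plus 0.9 kcal/mol is 17.8 kcal/mol; in the conductor-like model of acetonitrile the calculation finds 18.0 kcal/mol, a distance of 0.2 kcal/mol, inside the margin; the barrier in the gas phase, left as it is, lies 1.1 kcal/mol from the value computed in the conductor-like model of acetonitrile. A basis as small as def2-SVP describes oxidised sulfur poorly. With the geometries unchanged, a better level, ωB97M-V/def2-TZVP, gives this step a gas-phase barrier of 29.2 kcal/mol.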